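`C1[C@H]2N[C@H:4]2[C@H:8]1[OH:7]`

C8 carries a hydroxyl group and stands next to C4, a carbon of a three-membered ring that also holds a nitrogen, in the reaction `C1[C@H]2N[C@H:4]2[C@H:8]1[OH:7]>>C([C@H]1N[CH2:4]1)[CH:8]=[O:7]`. The steps classed with this one are steps that start from one molecule, taken from two public data sets and computed anew; they share one pattern of bonds with it: a carbon-hydrogen bond forms, a carbon-carbon bond breaks, a hydrogen-oxygen bond breaks and a carbon-oxygen single bond becomes a double bond. For the class it counts which bonds change and which of them share an atom, nothing else in the molecule; no member has more than 10 non-hydrogen atoms.

What is the reactant? It is a fused bicycle. A four-membered carbon ring of C8, C4, a second ring-fusion carbon and a methylene carbon shares the bond between C4 and that second fusion carbon with the three-membered ring. The nitrogen bears one hydrogen, and C4 and C8 each bear one hydrogen as well. C8 is bonded to the methylene carbon, and O7 holds H7.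

Which bonds change between the named atoms? C8-C4 breaks, and the four-membered ring opens. O7-H7 breaks and C4-H7 forms. O7-C8 rises to a double bond. At the saddle point the reacting atoms form a ring of four atoms.

What is new in the product? The new group is an aldehyde at C8, which bears O7, one hydrogen and the methylene carbon. C4 now bears two hydrogens, the former H7 among them.

In this class one molecule passes through the saddle point; level, geometries and harmonic frequencies: B3LYP-D3(BJ)/def2-SVP, gas phase; both barriers count from the minimum at the reactant end of the path. A barrier with zero-point energy is the electronic barrier plus the change in the energy that vibrations retain at absolute zero. For this step the calculation gives 76.5 kcal/mol in electronic energy and 71.2 kcal/mol with zero-point energy: its correction is -5.3 kcal/mol. Four in five of 191 counted steps of the class show a correction from -5.7 kcal/mol to -3.9 kcal/mol, median -4.9 kcal/mol; this step's correction lies inside that range. The rule to carry over: electronic barrier less 4.9 kcal/mol gives the barrier with zero-point energy, within 1.0 kcal/mol for at least four in five counted steps. Tried on this step: 76.5 kcal/mol with 4.9 kcal/mol taken off comes to 71.6 kcal/mol; the calculation gives 71.2 kcal/mol: 0.4 kcal/mol off, inside the margin.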